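Could you walk me through what a methoxy group on the alkene does to this cycloaddition?

Let's begin with the drawing of the hydrogen member: `C[c:4]1[n:7][n:6][cH:8][n:1][n:2]1.[CH2:5]=[CH2:3]>>C[C@@:4]12[N:7]=[N:6][C@@H:8]([N:1]=[N:2]1)[CH2:3][CH2:5]2`. On the ring, C4 carries a methyl group and C8 carries a hydrogen. The alkene has only hydrogens on C5 and C3. C4-C5 and C8-C3 form, C5-C3 drops to a single bond, and N2-N1 and N7-N6 rise to double bonds. The second member swaps in `CO[CH:5]=[CH2:3]`, the same alkene with a methoxy group on C5. That is the one change, and it stands directly on an atom that gains a bond.

The forecaster reasoned that the barrier would depend mainly on how readily the alkene hands electron density to the ring. It reasoned that the oxygen lone pairs would raise the filled orbital of the alkene and shrink the orbital gap to the ring. The forecaster thought that the oxygen would also stabilise positive character emerging at C5. The forecaster expected the methoxy member to have the lower barrier, and it guessed a size for the gap.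

For the energies, energies are given in electronic energy at ωB97M-V/def2-TZVP//B3LYP-D3(BJ)/def2-SVP in the gas phase, unless something else is named, and a barrier is counted from the separated molecules. The blind forecast that the methoxy member would have the lower barrier does not hold: the barrier in electronic energy above the separated molecules at ωB97M-V/def2-TZVP//B3LYP-D3(BJ)/def2-SVP in the gas phase for the hydrogen member, 12.3 kcal/mol, is lower than that for the methoxy member, 15.6 kcal/mol. The size of the gap: the blind forecast of 5.0 kcal/mol for the gap by which the methoxy member would lie below the other, both barriers taken in electronic energy above the separated molecules at ωB97M-V/def2-TZVP//B3LYP-D3(BJ)/def2-SVP in the gas phase, came out 8.3 kcal/mol too large. Going from the hydrogen member to the methoxy member, the barrier in electronic energy above the separated molecules at ωB97M-V/def2-TZVP//B3LYP-D3(BJ)/def2-SVP in the gas phase of the methoxy member lies 3.3 kcal/mol above that of the hydrogen member.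

Now take the transition states, one new bond at a time. C5 is the atom that bears the group, and its new bond is C4-C5. In the optimised structures, C4-C5 at the transition state of the methoxy member, 2.35 Å, is longer than that bond at the transition state of the hydrogen member, 2.17 Å. Turning to the other new bond, C8-C3 at the transition state of the hydrogen member, 2.13 Å, is longer than that bond at the transition state of the methoxy member, 1.95 Å.

To say how far a bond has come, we need a measure: by bond order is meant the Wiberg bond order in the IAO basis, at B3LYP-D3(BJ)/def2-SVP. At the transition state of the hydrogen member, C8-C3 and C4-C5 are about equally far along, while at the transition state of the methoxy member, C8-C3 is further along than C4-C5. For the evenness of the two bonds, the synchronicity at the transition state of the hydrogen member, 0.97, is larger than that at the transition state of the methoxy member, 0.69. As for overall progress, the mean share of their change in bond order that the two forming bonds have made at the transition state of the hydrogen member, 37%, and that at the transition state of the methoxy member, 40%, are about the same. On the position along the path, the transition state is early in both members.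

The step ends at `C[C@]12CC[C@H](N=N1)N=N2` in the hydrogen member and at `CO[C@@H]1C[C@H]2N=N[C@]1(C)N=N2` in the methoxy member. For those two ends, the reaction energy in electronic energy between the separate, relaxed molecules of the two sides at ωB97M-V/def2-TZVP//B3LYP-D3(BJ)/def2-SVP in the gas phase for the methoxy member, -20.7 kcal/mol, is higher than that for the hydrogen member, -27.8 kcal/mol. A second pair of barriers is worth seeing as well: the barrier in electronic energy above the separated molecules at B3LYP-D3(BJ)/def2-SVP in the gas phase for the methoxy member, 9.7 kcal/mol, is higher than that for the hydrogen member, 8.6 kcal/mol.

And the C4-C5 distance at the transition state: how does it go with the barrier in this pair?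

In this pair the lower barrier in electronic energy above the separated molecules at ωB97M-V/def2-TZVP//B3LYP-D3(BJ)/def2-SVP in the gas phase goes with the shorter C4-C5 distance at the transition state.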